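On `C[CH:1](C)[NH:2][C@@H:7](C)[O:4]O` the groups around the reacting atoms can be read straight off the drawing. C7 is a stereocentre as drawn, and it carries a methyl group, a hydrogen, the nitrogen N2 and the oxygen O4. N2 is an amine nitrogen with one hydrogen, and its other carbon is C1. C1 is the middle carbon of an isopropyl group: it holds two methyl groups and one hydrogen. O4 is the inner oxygen of a hydroperoxy group, whose outer oxygen ends in a hydrogen. No atom carries a formal charge. The reaction as drawn is `C[CH:1](C)[NH:2][C@@H:7](C)[O:4]O>>[H]/[N:2]=[CH:7]\C.C[CH:1](C)[O:4]O`. What is called its class here: steps of two public data sets, computed anew, whose bonds form, break and change in order between the same elements and in the same pattern as this one's. One molecule goes in and two come out. C1 and C7 both sit on N2, and O4 sits on C7, which places C1 and O4 three bonds apart. In this step the isopropyl group leaves nitrogen and ends up on oxygen: the new bond C1-O4 forms, C1-N2 breaks and C7-O4 breaks. C7-N2 rises to a double bond. At the saddle point C1, N2, C7 and O4 form a ring of four atoms. The outer oxygen stays on O4, the methyl group and the hydrogen stay on C7, and N2 keeps its hydrogen. One product, `[H]/[N:2]=[CH:7]\C`, is ethanimine, with its new carbon-nitrogen double bond between C7 and N2. The other, `C[CH:1](C)[O:4]O`, is isopropyl hydroperoxide, in which C1 now bears O4 where it bore N2. Electronic energies in the gas phase, barriers from the minimum at the reactant end of the path; both levels on geometries from B3LYP-D3(BJ)/def2-SVP. This step's barrier is 91.3 kcal/mol at M06-2X/def2-TZVP and 87.8 kcal/mol at ωB97M-V/def2-TZVP: it moves by -3.5 kcal/mol. Its class, 143 steps computed alike, has a median of -3.2 kcal/mol for that change, with eight of ten from -3.8 kcal/mol to -2.0 kcal/mol: this step lies inside that span. The barrier at M06-2X/def2-TZVP with the class's median added came within 1.2 kcal/mol of the barrier at ωB97M-V/def2-TZVP in eight of ten or more of these steps: allow for as much on a next step of the class. For this step the sum is 88.1 kcal/mol and the barrier at ωB97M-V/def2-TZVP 87.8 kcal/mol: 0.3 kcal/mol apart, within the allowance; taken as it is, the barrier at M06-2X/def2-TZVP misses that at ωB97M-V/def2-TZVP by 3.5 kcal/mol; this step is one of the 143 steps counted.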